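In `C[CH-:6]/[NH+:9]=[N:3]/[CH:5](C)C` the carbon C6 bears a formal negative charge, one hydrogen and a methyl group, and it is bonded to N9, which carries the formal positive charge and a hydrogen of its own. N9 is drawn with a double bond to N3, and N3 is attached to C5, the central carbon of an isopropyl group, which holds two methyl groups and the hydrogen H5. The product `C[CH2:6][NH:9][N:3]=[C:5](C)C` has the same chain of heavy atoms, C6, N9, N3 and C5, and shows the former H5 on C6. One hydrogen is therefore transferred between the two ends of this four-atom chain: C5-H5 breaks and C6-H5 forms. The formal charges on C6 and N9 vanish in the drawn product, N9 keeps its hydrogen, and the double bond is now drawn between N3 and C5. The whole change is written as `C[CH-:6]/[NH+:9]=[N:3]/[CH:5](C)C>>C[CH2:6][NH:9][N:3]=[C:5](C)C`. The saddle point of this step and the minima on both sides of it were optimised at B3LYP-D3(BJ)/def2-SVP, and every further level enters as a single point on those structures. How high does the transfer of H5 stand above the reactant minimum, and how much does the answer depend on the level named with it? To fix the convention, energies are given in electronic energy at B3LYP-D3(BJ)/def2-SVP in the gas phase, unless something else is named, and a barrier is counted from the minimum at the reactant end of the path. At the geometry's own level the step has a barrier in electronic energy above the minimum at the reactant end of the path at B3LYP-D3(BJ)/def2-SVP in the gas phase that comes to 55.7 kcal/mol, and it ends with a reaction energy of -22.2 kcal/mol in electronic energy between the minima at the two ends of the path at B3LYP-D3(BJ)/def2-SVP in the gas phase. What does the dispersion term contribute to this number? With the term left out, the same structures yield a barrier in electronic energy above the minimum at the reactant end of the path at B3LYP/def2-SVP//B3LYP-D3(BJ)/def2-SVP in the gas phase that comes to 58.2 kcal/mol. Stated as a shift, at B3LYP-D3(BJ)/def2-SVP, in electronic energy, the D3(BJ) dispersion term lowers the barrier, counted from the minimum at the reactant end of the path, by 2.5 kcal/mol. The reaction energy for this variant comes out as a reaction energy of -22.3 kcal/mol in electronic energy between the minima at the two ends of the path at B3LYP/def2-SVP//B3LYP-D3(BJ)/def2-SVP in the gas phase. Next come the two levels with the triple-zeta basis set. The first of them assigns the hydrogen transfer a barrier in electronic energy above the minimum at the reactant end of the path at M06-2X/def2-TZVP//B3LYP-D3(BJ)/def2-SVP in the gas phase that comes to 57.1 kcal/mol. In terms of the shift, set against B3LYP-D3(BJ)/def2-SVP, M06-2X/def2-TZVP//B3LYP-D3(BJ)/def2-SVP raises the barrier, counted from the minimum at the reactant end of the path, by 1.3 kcal/mol, both in electronic energy in the gas phase. For the two minima the same level finds a reaction energy of -24.7 kcal/mol in electronic energy between the minima at the two ends of the path at M06-2X/def2-TZVP//B3LYP-D3(BJ)/def2-SVP in the gas phase. The remaining level returns a barrier in electronic energy above the minimum at the reactant end of the path at ωB97M-V/def2-TZVP//B3LYP-D3(BJ)/def2-SVP in the gas phase that comes to 54.9 kcal/mol, along with a reaction energy of -25.1 kcal/mol in electronic energy between the minima at the two ends of the path at ωB97M-V/def2-TZVP//B3LYP-D3(BJ)/def2-SVP in the gas phase. For this last comparison, set against B3LYP-D3(BJ)/def2-SVP, ωB97M-V/def2-TZVP//B3LYP-D3(BJ)/def2-SVP moves the barrier, counted from the minimum at the reactant end of the path, by 0.8 kcal/mol, which counts as about the same, both in electronic energy in the gas phase.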